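What do the drawn structures show? In `CC(C)(C)O/[CH:4]=[CH:5]/[CH2:6][O:7][C:2]#[N:9]` a tert-butoxy group sits on C4, one end of the C4-C5 double bond. The methylene carbon C6 carries O7, and O7 carries the cyano group made of C2 and N9. In `CC(C)(C)O[C@@H:4]([CH:5]=[CH2:6])[N:9]=[C:2]=[O:7]` the nitrogen is attached to C4, next to the tert-butoxy oxygen, and the vinyl group is made of C5 and C6.

Which bonds must change? N9-C4 forms and O7-C6 breaks. C5-C4 drops to a single bond, C2-N9 drops from a triple to a double bond, and C6-C5 and O7-C2 each rise to a double bond. The reacting atoms form a ring of six atoms at the transition state.

What would one expect for the energies? The forecaster reasoned that the turn from the oxygen-bound cyano form to the cumulated form should release energy. It reasoned that two heteroatoms on one carbon should add to this, while the lost conjugation of the alkoxy oxygen with the alkene should take some of it back. For the barrier, the forecaster pictured positive charge on the allyl part, which the alkoxy group on C4 should stabilise. Such shifts were thought to be facile in any case.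

How are the energies counted? Throughout, the level is ωB97M-V/def2-TZVP//B3LYP-D3(BJ)/def2-SVP in the gas phase and the energies are given in electronic energy, unless something else is named; a barrier is counted from the reactant at its lowest located minimum.

How high is the saddle point? In the calculation it shows a barrier of 9.9 kcal/mol in electronic energy above the reactant at its lowest located minimum at ωB97M-V/def2-TZVP//B3LYP-D3(BJ)/def2-SVP in the gas phase. The blind forecast of 19.0 kcal/mol for the barrier in electronic energy above the reactant at its lowest located minimum at ωB97M-V/def2-TZVP//B3LYP-D3(BJ)/def2-SVP in the gas phase was 9.1 kcal/mol too high.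

Where does the product lie? The answer is a reaction energy in electronic energy between the separate, relaxed molecules of the two sides at ωB97M-V/def2-TZVP//B3LYP-D3(BJ)/def2-SVP in the gas phase that comes to -22.8 kcal/mol. On this quantity, the blind forecast of -19.0 kcal/mol for the reaction energy in electronic energy between the separate, relaxed molecules of the two sides at ωB97M-V/def2-TZVP//B3LYP-D3(BJ)/def2-SVP in the gas phase was 3.8 kcal/mol too high.

What happens as the kind of energy changes? Zero-point energy is the vibrational energy that a molecule keeps even in its lowest vibrational state. With it the step has a barrier of 9.1 kcal/mol in electronic energy with zero-point energy above the reactant at its lowest located minimum at ωB97M-V/def2-TZVP//B3LYP-D3(BJ)/def2-SVP in the gas phase. Next comes a barrier of 8.7 kcal/mol in enthalpy above the reactant at its lowest located minimum at ωB97M-V/def2-TZVP//B3LYP-D3(BJ)/def2-SVP in the gas phase. The harmonic treatment yields a barrier of 10.2 kcal/mol in free energy (harmonic, 1 atm) above the reactant at its lowest located minimum at ωB97M-V/def2-TZVP//B3LYP-D3(BJ)/def2-SVP in the gas phase. The other treatment of the low modes leaves a barrier of 9.8 kcal/mol in free energy (low modes after Grimme, 1 atm) above the reactant at its lowest located minimum at ωB97M-V/def2-TZVP//B3LYP-D3(BJ)/def2-SVP in the gas phase.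

What do other levels make of the same geometries? Here, keeping the structures of the saddle point and of the minima on both sides as B3LYP-D3(BJ)/def2-SVP gave them, the barrier in electronic energy above the reactant at its lowest located minimum in the gas phase is 5.8 kcal/mol at B3LYP-D3(BJ)/def2-SVP, 5.3 kcal/mol at B3LYP-D3(BJ)/6-31G(d), 11.7 kcal/mol at M06-2X/def2-TZVP, 7.6 kcal/mol at PBE0-D3(BJ)/def2-TZVP and 9.9 kcal/mol at ωB97M-V/def2-TZVP.

And a surrounding medium? For toluene, going from the gas phase to the SMD (solvation model based on density) continuum model of toluene at B3LYP-D3(BJ)/def2-SVP, in electronic energy, lowers the barrier, counted from the reactant at its lowest located minimum, by 1.1 kcal/mol. For acetonitrile, going from the gas phase to the SMD (solvation model based on density) continuum model of acetonitrile at B3LYP-D3(BJ)/def2-SVP, in electronic energy, lowers the barrier, counted from the reactant at its lowest located minimum, by 2.1 kcal/mol.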